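Bonds to make and break in `O=[C:3]=[CH:8]C(F)(F)F.Fc1cc(F)cc([CH:4]=[O:9])c1>>O=[C:3]1[C@H:8](C(F)(F)F)[C@@H:4](c2cc(F)cc(F)c2)[O:9]1`: C8-C4 forms and C3-O9 forms, which gives two new bonds. Nothing breaks outright. C8-C3 drops to a single bond, and C4-O9 drops to a single bond.

Start with the left-hand molecule. `O=[C:3]=[CH:8]C(F)(F)F` is a ketene: C3 stands in the middle of the cumulated unit, double-bonded on one side to its own oxygen and on the other to C8. C8 bears one hydrogen and the trifluoromethyl group. As drawn, C3 has two neighbours and C8 has three.

`[O:9]=[CH:4]c1cc(F)cc(F)c1` is an aldehyde: C4 bears one hydrogen, is double-bonded to O9, and is attached to a benzene ring with two fluorine atoms, both meta to that attachment point. Neither reactant has a stereocentre.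

Now follow the atoms into `O=[C:3]1[O:9][C@H:4](c2cc(F)cc(F)c2)[C@H:8]1C(F)(F)F`. C8 pairs with C4 and C3 pairs with O9, so the chain C3, C8, C4, O9 closes on itself and a four-membered ring results, with three carbons and one oxygen. The ring is a lactone: C3 keeps its outer oxygen as a carbonyl group, and O9 is the ring oxygen bonded to it. C8 keeps the trifluoromethyl group and its hydrogen and has C4 as its fourth neighbour. C4 keeps the difluorophenyl ring and its hydrogen and has C8 as its fourth neighbour. So C8 and C4 are adjacent stereocentres in the drawn product, each with one configuration given. C3 has three neighbours there, and O9 has two. The trifluoromethyl group, the benzene ring and the outer oxygen keep their connectivity throughout.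

How high is the step that does all this?

Energies are electronic, at B3LYP-D3(BJ)/def2-SVP; the barrier is counted from the complex of the two partners; each number in a solvent rests on single points at the gas-phase geometries and is set against the gas phase; 0.5 kcal/mol or less counts as about the same.

For C8-C4 and C3-O9 forming in the same step, the calculation gives a barrier of 24.3 kcal/mol in the gas phase.

For acetonitrile, the conductor-like model lowers the barrier by 4.5 kcal/mol; SMD lowers it by 5.1 kcal/mol.

For toluene, the conductor-like model lowers the barrier by 2.3 kcal/mol; SMD lowers it by 2.3 kcal/mol.

In the conductor-like model the barrier comes out 2.2 kcal/mol lower in acetonitrile than in toluene.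

The charges are IAO charges.

The labelled atoms are C3 and C8 of the ketene and C4 and O9 of the aldehyde, and the bonds changing at them are C8-C4 and C3-O9, which form, while C8-C3 drops to a single bond and C4-O9 drops to a single bond.

Signs aside, the labelled atoms bear 0.17 e less charge at the transition state than at the reactant end of the path.

Of every 100 steps computed alike whose labelled atoms bear over 0.10 e less charge, signs aside, at the transition state, acetonitrile in the conductor-like model lowers the barrier in 31, leaves it about the same in 35 and raises it in 34: this step is one of the 31 with the lower barrier; in SMD acetonitrile lowers this step's barrier.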